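`CC[SiH2:3][N:6](C)[C:7](C)=[O:2]`

As drawn, the nitrogen N6 carries three groups: a methyl group, the acyl carbon C7 and the silicon Si3. Si3 bears an ethyl group and two hydrogens besides N6, and C7 bears a methyl group and the carbonyl oxygen O2, so the reactant is an acetamide with a methyl group and an ethylsilyl group on nitrogen. The reaction is `CC[SiH2:3][N:6](C)[C:7](C)=[O:2]>>CC[SiH2:3][O:2]/[C:7](C)=[N:6]/C`. Neither side bears a formal charge, and the two sides are isomers: every atom on the left stands on the right, and the ethyl and methyl groups stay intact. In the reactant O2 is bonded to C7 alone, through a double bond, and Si3 and O2 stand at the two ends of a chain of four atoms: Si3, N6, C7, O2. In the product Si3 is bonded to O2, and N6, still holding its methyl group, is joined to C7 by a double bond. Silicon thus changes partner: it carries four substituents on both sides, the ethyl group, two hydrogens and one heteroatom, and that heteroatom is nitrogen on the left and oxygen on the right. C7 keeps the same three neighbours, its methyl group, N6 and O2, and what changes there is which neighbour holds the double bond. N6 goes from three neighbours to two, and O2 from one to two. Si3 and O2 are not bonded in the reactant, so the silyl group has to cross from one end of the amide unit to the other. The path between the two structures runs over one saddle point. How high does that saddle point stand above the reactant end?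

Energies are electronic, at B3LYP-D3(BJ)/def2-SVP; the barrier is counted from the minimum at the reactant end of the path; each number in a solvent rests on single points at the gas-phase geometries and is set against the gas phase; 0.5 kcal/mol or less counts as about the same. The calculation gives this silyl shift a barrier of 15.0 kcal/mol in the gas phase. The conductor-like model lowers the barrier by 0.2 kcal/mol in acetonitrile and lowers it by 0.1 kcal/mol in toluene: both count as about the same as in the gas phase. Si3 holds its ethyl group and both hydrogens on each side of the step. SMD lowers the barrier by 0.8 kcal/mol in acetonitrile and lowers it by 0.3 kcal/mol in toluene: the second counts as about the same as in the gas phase. The two continuum models part most for acetonitrile: SMD gives a barrier 0.6 kcal/mol lower than the conductor-like model. The charges are IAO charges. The labelled atoms are the silicon Si3, the carbonyl oxygen O2, the nitrogen N6 and the acyl carbon C7: Si3-O2 forms, Si3-N6 breaks, N6-C7 rises to a double bond and C7-O2 drops to a single bond. Signs aside, the labelled atoms bear about as much charge at the transition state as at the reactant end of the path. Of every 100 steps computed alike whose labelled atoms bear about as much charge, signs aside, at the transition state, acetonitrile in the conductor-like model lowers the barrier in 51, leaves it about the same in 33 and raises it in 16: this step is one of the 33 with about the same barrier; in SMD acetonitrile lowers this step's barrier.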